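In `CO/[C:3](=[N:6]\C)[N-:7][N+:2]#[C:8]c1ccc(C(F)(F)F)cc1>>CO[c:3]1[n:6](C)[c:8](-c2ccc(C(F)(F)F)cc2)[n:2][n:7]1` the bond to be made is C8-N6, and no bond has to be broken. As drawn, from left to right, this step is a ring closure of an N-imidoyl nitrile imine to a 4H-1,2,4-triazole. The reactant is an open chain whose backbone runs from C8 through N2 and N7 to C3 and ends at N6. C8 is joined to N2 by a triple bond and carries a phenyl ring, which has a trifluoromethyl group para to that link. N2 bears a formal positive charge and N7 a formal negative charge, and a single bond joins these two nitrogens. C3 carries a methoxy group and is bonded singly to N7 and doubly to N6. N6 carries a methyl group. The product is a neutral molecule built on a five-membered ring of three nitrogens and two carbons. The new bond C8-N6 links the carbon that bears the phenyl ring to the nitrogen that bears the methyl group. In the product N6 is bonded to three carbons: C3, C8 and the methyl carbon. With the ring drawn in alternating single and double bonds, N7-C3 rises to a double bond and C3-N6 drops to a single bond. In the same drawing, C8-N2 goes from a triple bond to a double bond. N2 and N7 stand next to each other in the ring and carry no substituent. Both levels are run on one set of geometries, from B3LYP-D3(BJ)/def2-SVP; a reaction energy is the difference between the reactant and the product, each at its lowest located minimum; all energies are electronic energies in the gas phase. From B3LYP/def2-SVP to B3LYP-D3(BJ)/def2-SVP this step's reaction energy goes from -48.7 kcal/mol to -51.4 kcal/mol: a shift of -2.7 kcal/mol. In this class, with 65 steps counted, the same change of level shifts the reaction energy by -2.8 kcal/mol in the median, by -3.2 kcal/mol to -1.8 kcal/mol in eight of ten; among those counted, this step lies inside that span. On a further step of the class, its reaction energy at B3LYP/def2-SVP less 2.8 kcal/mol stands for the one at B3LYP-D3(BJ)/def2-SVP; 1.0 kcal/mol is the margin (how far that span reaches from its median); the margin tells how well the one level can stand in for the other in this class, not how accurate either is. On this step: -48.7 kcal/mol less 2.8 kcal/mol gives -51.5 kcal/mol; the calculation at B3LYP-D3(BJ)/def2-SVP has -51.4 kcal/mol, a gap of 0.1 kcal/mol, inside the margin; taken over unchanged, the value at B3LYP/def2-SVP would lie 2.7 kcal/mol from the one at B3LYP-D3(BJ)/def2-SVP. B3LYP-D3(BJ)/def2-SVP puts this step's reaction energy too high: on the same geometries ωB97M-V/def2-TZVP gives -59.3 kcal/mol.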